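Bonds to track in `O=[N+]([O-])[C@H]1[C@H](C(F)(F)F)[C@@H:3]2[CH:9]=[CH:1][C@H:5]1[N:7]=[N:4]2>>O=[N+]([O-])[C@H]1[C@H](C(F)(F)F)[CH:3]=[CH:9][CH:1]=[CH:5]1.[N:7]#[N:4]`: C5-N7 and N4-C3 break, and no new bond is drawn. C3 and C5 are the bridgeheads on the left, tied by three bridges: N4 and N7, then C9 and C1, then a two-carbon bridge with the nitro group and the trifluoromethyl group. On the right, the six carbons make up one ring that still carries those two groups on neighbouring carbons. C5-C1 rises to a double bond, C3-C9 rises to a double bond, and C9-C1 drops to a single bond. N7-N4 is drawn double on the left and triple on the right. As drawn, from left to right, this step is a retro-Diels-Alder loss of dinitrogen from the bicyclic adduct of an azine and an alkene.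

The structures stop there. How high is the saddle point above the reactant? What is the reaction energy? How far do those two numbers differ from level to level?

The saddle point and the minima on both sides were optimised at B3LYP-D3(BJ)/def2-SVP in the gas phase, and every other level below is a single point on those geometries. Unless something else is named, an energy here is an electronic energy at B3LYP-D3(BJ)/def2-SVP in the gas phase, and a barrier is counted from the reactant at its lowest located minimum. The saddle point comes out with a 5.5 kcal/mol barrier above the reactant at its lowest located minimum, in electronic energy at B3LYP-D3(BJ)/def2-SVP in the gas phase. For the whole step the calculation has a -37.3 kcal/mol reaction energy between the separate, relaxed molecules of the two sides, in electronic energy at B3LYP-D3(BJ)/def2-SVP in the gas phase.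

Now the single points, one level at a time, the first two on a shared basis set. B3LYP/6-31G(d) comes first. Here the saddle point stands at a 5.0 kcal/mol barrier above the reactant at its lowest located minimum, in electronic energy at B3LYP/6-31G(d)//B3LYP-D3(BJ)/def2-SVP in the gas phase. The step carries a -40.7 kcal/mol reaction energy between the separate, relaxed molecules of the two sides, in electronic energy at B3LYP/6-31G(d)//B3LYP-D3(BJ)/def2-SVP in the gas phase. In electronic energy in the gas phase, the change from B3LYP-D3(BJ)/def2-SVP to B3LYP/6-31G(d)//B3LYP-D3(BJ)/def2-SVP moves the barrier, counted from the reactant at its lowest located minimum, by 0.5 kcal/mol, which counts as about the same.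

Next on that basis set is B3LYP-D3(BJ)/6-31G(d). It yields a 5.2 kcal/mol barrier above the reactant at its lowest located minimum, in electronic energy at B3LYP-D3(BJ)/6-31G(d)//B3LYP-D3(BJ)/def2-SVP in the gas phase. On the same geometries, the step as a whole comes to a -35.3 kcal/mol reaction energy between the separate, relaxed molecules of the two sides, in electronic energy at B3LYP-D3(BJ)/6-31G(d)//B3LYP-D3(BJ)/def2-SVP in the gas phase. In electronic energy in the gas phase, the change from B3LYP-D3(BJ)/def2-SVP to B3LYP-D3(BJ)/6-31G(d)//B3LYP-D3(BJ)/def2-SVP moves the barrier, counted from the reactant at its lowest located minimum, by 0.3 kcal/mol, which counts as about the same.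

PBE0-D3(BJ)/def2-SVP keeps the basis set of the geometry's level. The saddle point now comes with an 8.9 kcal/mol barrier above the reactant at its lowest located minimum, in electronic energy at PBE0-D3(BJ)/def2-SVP//B3LYP-D3(BJ)/def2-SVP in the gas phase. The two sides of the reaction are separated by a -29.0 kcal/mol reaction energy between the separate, relaxed molecules of the two sides, in electronic energy at PBE0-D3(BJ)/def2-SVP//B3LYP-D3(BJ)/def2-SVP in the gas phase. In electronic energy in the gas phase, the change from B3LYP-D3(BJ)/def2-SVP to PBE0-D3(BJ)/def2-SVP//B3LYP-D3(BJ)/def2-SVP raises the barrier, counted from the reactant at its lowest located minimum, by 3.4 kcal/mol.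

Two levels remain, ωB97X-D/6-311+G(d,p) and ωB97X-D/def2-TZVP, one functional on two basis sets. The first of them yields a 9.1 kcal/mol barrier above the reactant at its lowest located minimum, in electronic energy at ωB97X-D/6-311+G(d,p)//B3LYP-D3(BJ)/def2-SVP in the gas phase. Its figure for the whole step is a -39.3 kcal/mol reaction energy between the separate, relaxed molecules of the two sides, in electronic energy at ωB97X-D/6-311+G(d,p)//B3LYP-D3(BJ)/def2-SVP in the gas phase. In electronic energy in the gas phase, the change from B3LYP-D3(BJ)/def2-SVP to ωB97X-D/6-311+G(d,p)//B3LYP-D3(BJ)/def2-SVP raises the barrier, counted from the reactant at its lowest located minimum, by 3.6 kcal/mol. The second yields a 9.0 kcal/mol barrier above the reactant at its lowest located minimum, in electronic energy at ωB97X-D/def2-TZVP//B3LYP-D3(BJ)/def2-SVP in the gas phase. Its figure for the whole step is a -40.8 kcal/mol reaction energy between the separate, relaxed molecules of the two sides, in electronic energy at ωB97X-D/def2-TZVP//B3LYP-D3(BJ)/def2-SVP in the gas phase. In electronic energy in the gas phase, the change from B3LYP-D3(BJ)/def2-SVP to ωB97X-D/def2-TZVP//B3LYP-D3(BJ)/def2-SVP raises the barrier, counted from the reactant at its lowest located minimum, by 3.5 kcal/mol.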